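`C[c:1]1[n:8][n:5](-c2ccc(C#N)cc2)[c:6](=O)[o:3]1>>C[C:1]#[N+:8][N-:5]c1ccc(C#N)cc1.O=[C:6]=[O:3]`

`C[c:1]1[n:8][n:5](-c2ccc(Cl)cc2)[c:6](=O)[o:3]1>>C[C:1]#[N+:8][N-:5]c1ccc(Cl)cc1.O=[C:6]=[O:3]`

The pair shown is made of two reactions of a single class: from left to right as drawn, a loss of carbon dioxide from a 1,3,4-oxadiazol-2(3H)-one to a nitrile imine each time.

The 4-cyanophenyl member and the 4-chlorophenyl member share one five-membered ring on the left-hand side, closed through C1, N8, N5, C6 and O3, with a methyl group on C1 and a carbonyl oxygen on C6. On the right-hand side of each stand two separate molecules. One is carbon dioxide, built from C6, O3 and the carbonyl oxygen. The other is an open chain of C1, N8 and N5, with the methyl group on C1, a positive formal charge on N8 and a negative formal charge on N5. Two bonds of the ring are gone on the right-hand side: C1-O3 and N5-C6. No pair of atoms is joined on the right-hand side that was unjoined on the left. C1-N8, a ring bond on the left, is drawn as a triple bond on the right, and C6-O3, a ring single bond on the left, is drawn as a double bond on the right. The one group that is changed is the substituent in the para position of the phenyl ring on N5: a cyano group in the 4-cyanophenyl member, a chlorine atom in the 4-chlorophenyl member. N5 is an atom whose bond breaks, and the phenyl ring is next to it on both sides of the reaction. The changed group stands further off, across that ring from N5, on the left-hand side and in the open chain on the right-hand side alike.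

Which member has the lower, that is the more negative, reaction energy is said only for differences above 1.0 kcal/mol; the level B3LYP-D3(BJ)/def2-SVP and the gas phase are common to the four reaction energies; the same structures, optimised at B3LYP-D3(BJ)/def2-SVP, are used for both kinds of energy, and the harmonic frequencies come from that level; for both members the reaction energy is taken between the separate, relaxed molecules of the two sides, right-hand side less left-hand side; the conditions behind a free energy are an ideal gas at 1 atm for each molecule, and 298.15 K; one molecule ends as two in both reactions: translation and rotation are gained at the cost of vibration, a gain of entropy that the free energy counts and the electronic energy does not.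

Taken in electronic energy, the reaction energy is 42.9 kcal/mol in the 4-cyanophenyl member's case and 44.4 kcal/mol in the 4-chlorophenyl member's; the difference comes to 1.5 kcal/mol, and the lower value belongs to the 4-cyanophenyl member.

In free energy, 26.0 kcal/mol is computed as the reaction energy of the 4-cyanophenyl member, 28.0 kcal/mol as that of the 4-chlorophenyl member: the 4-cyanophenyl member is lower in reaction energy by 2.0 kcal/mol.

The 4-chlorophenyl member's reaction energy less the 4-cyanophenyl member's equals the energy of an exchange on paper, in which the 4-chlorophenyl member's reaction runs forwards and the 4-cyanophenyl member's backwards.

The step from electronic energy to free energy changes the reaction energy of the 4-cyanophenyl member by -16.9 kcal/mol and that of the 4-chlorophenyl member by -16.4 kcal/mol; that takes the difference from +1.5 kcal/mol to +2.0 kcal/mol: a change of 0.5 kcal/mol.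

Within the class (86 counted pairs from 41 reactions), the median shift of a reaction energy is 16.4 kcal/mol in size, the median change of a difference 0.3 kcal/mol; eight in ten differences change by 0.7 kcal/mol or less; of 49 pairs with a lower member in electronic energy, that member is still the lower in free energy in 44, the other one in none, and the call is too close in 5; this pair is part of that count.

If a further pair from the class is to be judged, carry the difference in electronic energy over unchanged; eight times out of ten the difference in free energy lies within 0.7 kcal/mol of that; the lower member stays the lower in 44 of 49 pairs that can be ranked; one reaction energy alone shifts by 16.4 kcal/mol in the median, at least double the 0.3 kcal/mol of a difference; what is measured is the change of the kind of energy, not the error of the harmonic treatment.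

The rule, applied to this pair, misses by 0.5 kcal/mol, within the 0.7 kcal/mol allowed; in electronic energy as in free energy, the lower reaction energy belongs to the 4-cyanophenyl member.

How often such an estimate holds was counted on some computed cases of the class; for further cases it may hold less often.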